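How large is the gap between the barriers of this step in two kinds of calculation, and what do I allow for on a next step like it?

Let us begin with what sits on the reacting atoms in the reaction as drawn: `COC(=O)C[S:7]C.C1CC1[C:4](=[O:6])[O:3][OH:1]>>COC(=O)C[S@:7](C)=[O:1].C1CC1[C:4]([OH:6])=[O:3]`. As drawn, from left to right, this step is an oxidation of a sulfide or thiophene at sulfur by a peracid.

Take the sulfide. Its sulfur, S7, has two carbon neighbours: a methyl group on one side and a methylene on the other, and that methylene is joined to the carbonyl carbon of a methyl ester. S7 carries no hydrogen and no oxygen as drawn.

Now the peracid. Its carbonyl carbon, C4, bears a cyclopropyl group, the double-bonded oxygen O6 and the single-bonded oxygen O3. O3 is joined to O1, and O1 stands at the end of the chain, carrying H1, the one hydrogen on an oxygen in either molecule.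

O1 is the atom that changes partners. S7-O1 forms as a new bond, and O1-O3 breaks, which takes O1 out of the peracid and hands it to sulfur. O1-H1 breaks as well, and H1-O6 forms, which carries H1 across to the other oxygen on C4. Around C4 the two oxygens swap roles: O3-C4 rises to a double bond, and C4-O6 drops to a single bond. The ester group, the methyl on sulfur and the cyclopropyl group take part in none of these changes. In the product of the sulfide, S7 now bears oxygen beside its two carbon groups and is drawn with a defined configuration; the other product is the carboxylic acid `O=C(O)C1CC1`.

On geometries from B3LYP-D3(BJ)/def2-SVP throughout: electronic energies in the gas phase, with barriers from the separated molecules. 9.0 kcal/mol at B3LYP/def2-SVP, 2.3 kcal/mol at B3LYP-D3(BJ)/def2-SVP: this step's barrier moves by -6.7 kcal/mol between the two. In its class, 56 steps computed alike, the same change comes to -3.8 kcal/mol in the median and to between -5.6 kcal/mol and -3.2 kcal/mol in eight of ten: this step lies under the lower end of that span. Add the class's median to a barrier at B3LYP/def2-SVP: in eight of ten or more of these steps the sum lay within 1.8 kcal/mol of the barrier at B3LYP-D3(BJ)/def2-SVP; on a next step of the class allow for as much. For this step the sum is 5.2 kcal/mol and the barrier at B3LYP-D3(BJ)/def2-SVP 2.3 kcal/mol: 2.9 kcal/mol apart, outside the allowance.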